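`COC/[CH:5]=[N+:2]1/CCC(=O)[N-:9]1.[CH2:1]=[O:6]`

One group differs between the two reactions, and it is the group on C5: methoxymethyl in one member, 4-cyanophenyl in the other. The methoxymethyl member is drawn as `COC/[CH:5]=[N+:2]1/CCC(=O)[N-:9]1.[CH2:1]=[O:6]>>COC[C@H:5]1[N:2]2CCC(=O)[N:9]2[CH2:1][O:6]1`, and the 4-cyanophenyl member as `N#Cc1ccc(/[CH:5]=[N+:2]2/CCC(=O)[N-:9]2)cc1.[CH2:1]=[O:6]>>N#Cc1ccc([C@H:5]2[N:2]3CCC(=O)[N:9]3[CH2:1][O:6]2)cc1`. Each starts from the same five-membered ring with its carbonyl group, and each takes up the same partner, `C=O`.

Where does the group sit relative to the bonds that change? C5 is itself a reacting atom. C5-O6 forms on it, and N9-C1 forms on N9, the atom bonded to N2, which is the neighbour of C5. C5-N2 drops to a single bond, and O6-C1 drops to a single bond. The group therefore stands directly on an atom that gains a bond.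

What does exchanging this group do to the barrier? Unless something else is named, an energy here is an electronic energy at ωB97M-V/def2-TZVP on geometries from B3LYP-D3(BJ)/def2-SVP in the gas phase and a barrier is counted from the separated molecules. On that footing, from the methoxymethyl member to the 4-cyanophenyl member the barrier in electronic energy above the separated molecules at ωB97M-V/def2-TZVP//B3LYP-D3(BJ)/def2-SVP in the gas phase goes up by 2.3 kcal/mol, from 1.5 kcal/mol to 3.8 kcal/mol.

How do the transition states of the two members compare, bond by bond? The group stands on C5. The bond to ask about next is C5-O6, then N9-C1, and with them the charges on the four atoms that join. Charges are IAO charges and bond orders are Wiberg bond orders in the IAO basis, at B3LYP-D3(BJ)/def2-SVP. The calculation finds that the two members are about the same in the mean share of their change in bond order that the two forming bonds have made, the charge on C5, the charge on N9, the charge on O6 and the charge on C1, all at the transition state.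

Where on the path does each saddle point stand? The transition state is central in both members.

How evenly do C5-O6 and N9-C1 change at that point? In the calculation, the synchronicity at the transition state of the 4-cyanophenyl member, 0.70, is smaller than that at the transition state of the methoxymethyl member, 0.78.

Where does each step end? Both products hold a new ring through C5, O6, C1, N9 and N2. For the two ends of the path, the reaction energy in electronic energy between the separate, relaxed molecules of the two sides at ωB97M-V/def2-TZVP//B3LYP-D3(BJ)/def2-SVP in the gas phase for the methoxymethyl member, -34.6 kcal/mol, is lower than that for the 4-cyanophenyl member, -30.9 kcal/mol.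

And the barriers from the method that produced the geometries? Computed that way, the barrier in electronic energy above the separated molecules at B3LYP-D3(BJ)/def2-SVP in the gas phase for the 4-cyanophenyl member, 4.1 kcal/mol, is higher than that for the methoxymethyl member, -0.4 kcal/mol.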